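The step is drawn as `[Ni:4]([CH2:1][CH2:5]c1ccc(cc1C(F)(F)F)NC(=O)Nc1ccc(cc1)F)(<-[P:3](C1CCCCC1)(C1CCCCC1)C1CCCCC1)[Cl:6]>>[NiH:4]<-1(<-[P:3](C2CCCCC2)(C2CCCCC2)C2CCCCC2)(<-[CH:5](c2ccc(cc2C(F)(F)F)NC(Nc2ccc(F)cc2)=O)=[CH2:1]1)[Cl:6]`. Begin at the far end, at a fluorophenyl ring whose fluorine sits para to a urea nitrogen. The urea carbonyl carbon leads to a second nitrogen, and that nitrogen is bonded to a benzene ring. This ring carries a trifluoromethyl group ortho to its bond to C5. C5 holds hydrogen H5 and is bonded to C1, and C1 is bonded to the metal, Ni4. The step is the loss of a beta hydrogen from a nickel alkyl to the metal. The ligands on Ni4 at the start include tricyclohexylphosphine and chloride. Energies and geometries stem from OrbMol v2, which is a neural network potential. By the drawing, Ni4-H5 forms while C5-H5 breaks; C5 joins Ni4 as part of the bound alkene.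

The drawing leaves several questions open. Does Ni4 hold anything at the start beyond its drawn bonds? How are the ligands arranged around Ni4? How far has H5 travelled towards Ni4 at the saddle point? Does the C1-C5 link take on the form of an alkene along the way? Which spin state do the three points share?

Though it is not drawn, at the start H5 and C5 are already held by Ni4, an agostic contact. At the start C1 stands across Ni4 from P3, at the end the former H5 from Cl6, and no rearranged form was computed. Now the shape at the three points, beginning with the moving hydrogen. In the first minimum Ni4-H5 is 1.60 Å, at the transition state 1.44 Å, in the second minimum 1.43 Å. In the first minimum C5-H5 measures 1.23 Å. The saddle-point length of C5-H5 is left out, as the method fixes it less well. The carbon chain comes next. In the first minimum Ni4-C5 measures 2.08 Å. In the first minimum Ni4-C1 is 1.89 Å, at the transition state 2.01 Å. In the first minimum C1-C5 is 1.47 Å, at the saddle point 1.40 Å, in the second minimum 1.36 Å. The remaining bonds on the metal complete the picture. At the saddle point Ni4-P3 stands at 2.20 Å; it is 2.26 Å in the first minimum and 2.15 Å in the second minimum. Ni4-Cl6 runs from 2.17 Å through 2.22 Å at the saddle to 2.24 Å.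

Now the energies. OrbMol v2 aims to copy ωB97M-V/def2-TZVPD, and a small network trained at that level on similar steps corrected its electronic energies. All three points were computed with paired spins, as a singlet. Energies are gas-phase electronic energy, counted from the starting minimum. The path from start to end crosses a saddle point 1.7 kcal/mol above the start. The path was followed from one initial conformer. End minus start comes to -0.7 kcal/mol, and the two count as level. One barrier of the step, forward or back, is near the error of the method. Electronic energies include no zero-point energy, and a hydrogen moves in this step.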